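`C1CCCCc2n(C[C@H]3CCCO3)c(=O)c(C([NH:3][C:4]3([CH2:2][CH2:8][CH2:5][CH2:6][CH2:7]3)[C:1](O)=O)=O)cc2C1`

I begin with what sits beside the ring. Two groups share C4. N3 is an amide nitrogen, and its carbonyl leads off to a pyridone ring. That pyridone is fused to a second carbon ring, and its ring nitrogen holds a tetrahydrofuranylmethyl arm. C1 is the carbon of a carboxylic acid. Here is the whole molecule.

`C1CCCCc2n(C[C@H]3CCCO3)c(=O)c(C([NH:3][C:4]3([CH2:2][CH2:8][CH2:5][CH2:6][CH2:7]3)[C:1](O)=O)=O)cc2C1`

The moving part is C4-C2-C8-C5-C6-C7, a closed loop of carbons.

No bond forms or breaks: this is a cyclohexane ring leaving its chair.

I walk around the loop. C4 is a quaternary carbon and carries both groups. C2 and C7 are its neighbours. C8 and C6 come next. C5 lies opposite C4. All five of those carbons are methylene units, bearing only hydrogens. The stereocentre in the tetrahydrofuran arm sits away from the loop, at the end of the amide side.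

The drawing fixes the connections and leaves the ring's shape open. I have questions. Which place does each group on C4 take? What forms lie at the two ends of the path? Is the chair I start from the lower one? How deep is the pucker along the way? What does the climb cost?

The source of both energies and geometries is a neural network potential, OrbMol v2.

I take the starting form first. In the chair, N3 on C4 is equatorial and C1 on C4 is axial. The ring sets out as a chair and finishes as a boat-like form. Whether this chair is the lower of the two was not computed.

The potential aims to copy ωB97M-V/def2-TZVPD.

Now I follow the pucker along the path. The ring's puckering amplitude reads 0.56 Å at the transition state, against 0.56 Å in the chair and 0.74 Å in the boat-like form.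

Gas-phase electronic energy is meant, counted from the starting form.

Leaving the chair costs a 9.9 kcal/mol barrier.

The path began from one initial conformer.

Now I read the end of the path. Counted from the start, the final form is 4.3 kcal/mol higher. From the boat-like form, the ring faces a return barrier of 5.6 kcal/mol.

This is the first leg of a ring inversion; the way on to the other chair was not computed.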